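The question is which bonds change in `[CH3:4][OH:3].N#CC/[N:5]=[CH:9]/c1ccccc1>>[CH2:4]=[O:3].N#CC[NH:5][CH2:9]c1ccccc1`, and what its barrier says for a further reaction of the same class. In methanol, `[CH3:4][OH:3]`, C4 carries three hydrogens, H4 among them, and O3 carries H3. In the imine, `N#CC/[N:5]=[CH:9]/c1ccccc1`, N5 and C9 are joined by a double bond. N5 also carries a methylene group that ends in a cyano group, and C9 carries a phenyl ring and one hydrogen. The step drawn here, read from left to right, is an uncatalysed transfer of two hydrogens from an alcohol to an imine.

Methanol is the molecule that gives up the two hydrogens, and the imine is the molecule that takes them up. Two bonds break on the methanol side: H4-C4 breaks and O3-H3 breaks. Two bonds form on the imine side: H4-C9 forms and H3-N5 forms. H4 thus passes from carbon to carbon, C4 to C9, and H3 passes from oxygen to nitrogen, O3 to N5. C4-O3 rises to a double bond. C9-N5 drops to a single bond. C4 stays bonded to O3 and C9 stays bonded to N5, and no bond joins these two pairs of atoms on either side of the arrow. The two other hydrogens on C4, the methylene and cyano groups on N5, and the phenyl ring on C9, with its six carbons, are the same on both sides. The drawn structures carry no formal charge on either side. New on the right are formaldehyde, `[CH2:4]=[O:3]`, with its C4-O3 double bond and two hydrogens on C4, and the secondary amine `N#CC[NH:5][CH2:9]c1ccccc1`, whose N5 now bears the former H3 and whose C9 now bears the former H4 beside its original hydrogen.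

Counted from the separated molecules; in this class two molecules meet at the saddle point; all at B3LYP-D3(BJ)/def2-SVP, geometries and harmonic frequencies too, as ideal gases at 298.15 K and 1 atm each. A Gibbs free energy of activation adds to the electronic barrier the changes in zero-point energy, thermal enthalpy and, times minus the temperature, entropy. A correction of +10.0 kcal/mol leads from 21.6 kcal/mol in electronic energy to 31.6 kcal/mol in free energy. The entropy term alone comes to +12.7 kcal/mol: at the saddle point two molecules move as one unit, and free motion has turned into vibration. 76 reactions of the class are counted: their median correction is +10.6 kcal/mol, and four of five run from +10.0 kcal/mol to +12.3 kcal/mol; here it lies at the lower end of that range. Adding 10.6 kcal/mol to the electronic barrier of each of these reactions gave the one in free energy to within 1.7 kcal/mol in at least four cases in five: the margin to keep. Here: 32.2 kcal/mol by the sum, 31.6 kcal/mol by the calculation: 0.6 kcal/mol apart, inside the margin. On the same geometries the more reliable ωB97M-V/def2-TZVP gives this step an electronic barrier of 32.0 kcal/mol.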